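Start with what you can see on the page. Two dienes meet the same partner, `C[N:6]=[O:7]`. In `[CH2:2]=[CH:5][CH:8]=[CH2:9]` the end carbon C9 carries only hydrogen, and in `[CH2:2]=[CH:5]/[CH:8]=[CH:9]/SCC` the same carbon carries an ethylthio group. The new bonds C2-N6 and C9-O7 close a six-membered ring. Where does the change sit, then? Right on C9, an atom that gains a bond, while C2 at the other end of the diene carries the same two hydrogens in both.

What would you expect from the structures alone? The forecaster reasoned that a sulfur lone pair on C9 would raise the occupied orbital of the diene. It expected the largest orbital coefficient on C2 and thought the electrophilic N6 would seek out that carbon. The forecaster concluded that the ethylthio member should have the lower barrier, and it guessed a definite size for the gap.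

Energies are given in electronic energy at ωB97M-V/def2-TZVP//B3LYP-D3(BJ)/def2-SVP in the gas phase, unless something else is named, and a barrier is counted from the separated molecules. As to the direction, the blind forecast that the ethylthio member would have the lower barrier holds: the barrier in electronic energy above the separated molecules at ωB97M-V/def2-TZVP//B3LYP-D3(BJ)/def2-SVP in the gas phase for the hydrogen member, 21.9 kcal/mol, is higher than that for the ethylthio member, 18.9 kcal/mol. The blind forecast of 4.0 kcal/mol for the gap by which the ethylthio member would lie below the other, both barriers taken in electronic energy above the separated molecules at ωB97M-V/def2-TZVP//B3LYP-D3(BJ)/def2-SVP in the gas phase, came out 1.0 kcal/mol too large, which counts as a hit. In the calculation, the barrier in electronic energy above the separated molecules at ωB97M-V/def2-TZVP//B3LYP-D3(BJ)/def2-SVP in the gas phase of the ethylthio member lies 3.0 kcal/mol below that of the hydrogen member. How far does this hang on the method? The barrier in electronic energy above the separated molecules at B3LYP-D3(BJ)/def2-SVP in the gas phase for the hydrogen member, 11.6 kcal/mol, is higher than that for the ethylthio member, 7.9 kcal/mol.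

Now step inside the two transition states. Each is exo, with a ring of six reacting atoms. By bond order is meant the Wiberg bond order in the IAO basis, by charge the IAO charge, at B3LYP-D3(BJ)/def2-SVP. Where on the path do they sit? The transition state is early in both members.

How does C9-O7, the bond at the carbon you changed, stand against C2-N6 in the hydrogen member? C2-N6 is further along than C9-O7 at the transition state of the hydrogen member. And with the ethylthio group in place? At the transition state of the ethylthio member, C9-O7 is less advanced than C2-N6. How evenly do the two bonds change? The synchronicity at the transition state of the ethylthio member, 0.65, is smaller than that at the transition state of the hydrogen member, 0.73. For the C2 end and the overall progress, the two members are about the same in the mean share of their change in bond order that the two forming bonds have made, the charge on C2 and the charge on N6, all at the transition state. Where does each step end? The reaction energy in electronic energy between the separate, relaxed molecules of the two sides at ωB97M-V/def2-TZVP//B3LYP-D3(BJ)/def2-SVP in the gas phase for the hydrogen member, -35.2 kcal/mol, and that for the ethylthio member, -35.4 kcal/mol, are about the same.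

That leaves the two atoms of the bond at the changed carbon. Go back to the transition state and look at C9 itself: the charge on C9 at the transition state of the hydrogen member, -0.24 e, is more negative than that at the transition state of the ethylthio member, -0.21 e. On its partner O7, the charge on O7 at the transition state of the ethylthio member, -0.34 e, is more negative than that at the transition state of the hydrogen member, -0.30 e.

Does the charge on O7 go along with the barrier in this pair? In this pair the lower barrier in electronic energy above the separated molecules at ωB97M-V/def2-TZVP//B3LYP-D3(BJ)/def2-SVP in the gas phase goes with the more negative charge on O7 at the transition state.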